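`O=[N+]([O-])[c:2]1nc[cH:5][n:6][n:8]1.C[Si](C)(C)C[C:7]#[CH:1]`

Two bonds have to be made here, C2-C1 and C5-C7, and two have to be broken, C2-N8 and N6-C5, in this reaction: `O=[N+]([O-])[c:2]1nc[cH:5][n:6][n:8]1.C[Si](C)(C)C[C:7]#[CH:1]>>C[Si](C)(C)C[c:7]1[cH:5]cn[c:2]([N+](=O)[O-])[cH:1]1.[N:6]#[N:8]`. Take the partners one at a time, and read the labels with me. The ring partner is `O=[N+]([O-])[c:2]1nc[cH:5][n:6][n:8]1`: six ring atoms, three of them nitrogen, with a nitro group on one carbon. C2 carries the nitro group and is bonded to N8. N8 is bonded to N6, and N6 is bonded to C5, which carries a hydrogen. The other partner is `[CH:1]#[C:7]C[Si](C)(C)C`, a terminal alkyne. C1 is the end carbon with its hydrogen, and C7 carries the methylene group that leads to the silicon with its three methyl groups. So C2 gains a bond to C1, and C5 gains a bond to C7. When C2-N8 and N6-C5 break, N6 and N8 leave the ring as `N#N`, and what stays is `C[Si](C)(C)C[c:7]1[cH:5]cn[c:2]([N+](=O)[O-])[cH:1]1`. Look at that structure with me: C1 stands between C2 and C7, and C5 is now bonded to C7. The ring nitrogen that stays is the one on C2.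

Now name the step. The step drawn here, read from left to right, is a Diels-Alder reaction of a triazine or pyridazine with an alkyne in which dinitrogen leaves in the same kinetic step. From the saddle point the path followed at this level leads down to the aromatic ring and dinitrogen and passes the bicyclic adduct's geometry without stopping at a minimum.

Let us walk along the path, with two conventions to settle on the way in. Energies are given in electronic energy at B3LYP-D3(BJ)/def2-SVP in the gas phase and a barrier is counted from the complex of the two partners, unless something else is named. Next, the bond orders are of Wiberg's kind, in the IAO basis.

Keep your eye on the pairs C2 and C1, and C5 and C7, and on the ring bonds at N8 and N6: 2% into the stretch of the path in which the bonds change, the electronic energy at B3LYP-D3(BJ)/def2-SVP in the gas phase stands at 15.0 kcal/mol above the complex of the two partners; C2-C1 is 2.42 Å long (bond order 0.11), C5-C7 is 2.56 Å long (0.09), C2-N8 is 1.34 Å long (1.38), N6-C5 is 1.34 Å long (1.43).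

Where does the transition state lie? The transition state is reached at 17% of the stretch of the path in which the bonds change. The four forming and breaking bonds have made 19% of their change in bond order at the transition state, on average: by that measure (under 40% early, over 60% late) it is early; where it lies on the way, in per cent of the stretch, is another measure.

How high is it? The calculation finds a barrier that comes to 22.0 kcal/mol in electronic energy above the complex of the two partners at B3LYP-D3(BJ)/def2-SVP in the gas phase. Beside it stands a barrier that comes to 24.8 kcal/mol in electronic energy above the complex of the two partners at ωB97M-V/def2-TZVP//B3LYP-D3(BJ)/def2-SVP in the gas phase.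

Do the bonds that form and the bonds that break change together or one after the other? Along the path C2-N8 lags behind C2-C1, and along the path N6-C5 lags behind C5-C7. Along the path C2-N8 and N6-C5 change together. For the two new bonds, C2-C1 reaches half of its change at 31% of the stretch of the path in which the bonds change, and C5-C7 reaches half of its change at 35% of that stretch. For the two bonds that break, C2-N8 reaches half of its change at 63% of that stretch, and N6-C5 reaches half of its change at 66% of that stretch. The path runs in two stages through a single transition state, with no minimum between them.

Now look again at the same four bonds, C2-C1, C5-C7, C2-N8 and N6-C5: 98% into the stretch of the path in which the bonds change, the electronic energy at B3LYP-D3(BJ)/def2-SVP in the gas phase stands at 68.7 kcal/mol below the complex of the two partners; C2-C1 is 1.41 Å long (bond order 1.33), C5-C7 is 1.42 Å long (1.32), C2-N8 is 2.27 Å long (0.09), N6-C5 is 2.27 Å long (0.10). From the point at 98% of that stretch the energy has 34.8 kcal/mol yet to fall to the minimum at the product end of the path. The full path has a -103.5 kcal/mol reaction energy in electronic energy between the minima at the two ends of the path at B3LYP-D3(BJ)/def2-SVP in the gas phase.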